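Which bonds change in this step, and how high is its barrier?

Let us begin with the drawing, `CC(=O)/[CH:8]=[CH:6]/COC/[CH:2]=[CH:3]/[CH:5]=[CH2:4]>>CC(=O)[C@@H:8]1[CH2:4][CH:5]=[CH:3][C@@H:2]2COC[C@H:6]21`, and with what sits at its reacting atoms: C8 carries an acetyl group, and C6 carries a methylene that leads through an ether oxygen to a second methylene on C2.

As drawn, from left to right, this step is an intramolecular Diels-Alder reaction.

Now take the reactant slowly. It is one open chain with three carbon-carbon double bonds. One of them joins C8 and C6, and it is drawn trans, with the acetyl group at one carbon and the ether chain at the other. The other two double bonds join C2 to C3 and C5 to C4, and a single bond between C3 and C5 links them. The double bond at C2 is also drawn trans, C3 and C5 each carry one hydrogen, and C4 is a methylene end.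

Next, the bonds. C4-C8 forms, and C2-C6 forms. C5-C3 rises to a double bond. C4-C5 drops to a single bond, C3-C2 drops to a single bond, and C8-C6 drops to a single bond. No atom leaves the molecule and no hydrogen moves.

What is new in the product is a six-membered carbocycle, closed by those two new bonds, and a five-membered ring holding the ether oxygen, fused to it along C2-C6. C8 now bears the acetyl group on that carbocycle, C4 is a ring methylene, and C5 and C3 share the one carbon-carbon double bond. C2, C6 and C8 are drawn as stereocentres.

Counted from the reactant at its lowest located minimum: electronic energies, gas phase, geometries from B3LYP-D3(BJ)/def2-SVP throughout.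

At B3LYP-D3(BJ)/def2-SVP this step's barrier is 18.7 kcal/mol, at ωB97M-V/def2-TZVP 22.7 kcal/mol: a move by +4.0 kcal/mol.

Eight of ten of the 329 steps of its class computed alike show a move between +4.1 kcal/mol and +6.1 kcal/mol, with a median of +5.0 kcal/mol: this step lies under the lower end of that span.

For a next step of this class computed alike: add the class's median to the barrier at B3LYP-D3(BJ)/def2-SVP and allow for 1.1 kcal/mol: so near the sum came to the barrier at ωB97M-V/def2-TZVP in eight of ten or more of these steps.

For this step the sum is 23.7 kcal/mol and the barrier at ωB97M-V/def2-TZVP 22.7 kcal/mol: 1.0 kcal/mol apart, within the allowance.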